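`CC(=O)[C:3]#[N+:6][O-:2].FC(F)[C:1](C1CC1)=[O:8]`

I have two bonds to make, C3-O8 and O2-C1, in `CC(=O)[C:3]#[N+:6][O-:2].FC(F)[C:1](C1CC1)=[O:8]>>CC(=O)[C:3]1=[N:6][O:2][C@:1](C(F)F)(C2CC2)[O:8]1`. I find none to break outright. The step drawn here, read from left to right, is a 1,3-dipolar cycloaddition of a nitrile oxide to a carbonyl group. I read the left side. C3 carries the acetyl group and is joined to N6. N6 bears the positive formal charge and is joined to O2, which bears the negative one. The other molecule has its carbonyl at C1, with O8 on it. C1 also carries a difluoromethyl group and a cyclopropyl ring. On the right, O8-C1 drops to a single bond and C3-N6 drops from a triple to a double bond. The product ring runs C3, N6, O2, C1, O8: five atoms, with a stereocentre at C1.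

Now I put my questions. How high is the saddle point between these two ends? From where do I count it? Does the number stay put when I change the method on the same geometries? I commit to one convention. Unless something else is named, barriers are counted from the separated molecules and given in electronic energy, in the gas phase, at ωB97M-V/def2-TZVP//B3LYP-D3(BJ)/def2-SVP. The step has a barrier that comes to 11.2 kcal/mol above the separated molecules, in electronic energy at ωB97M-V/def2-TZVP//B3LYP-D3(BJ)/def2-SVP in the gas phase.

Next I move the zero. The two partners also form a complex at the reactant end of the path, and I count from that minimum. The same saddle point has a barrier that comes to 17.8 kcal/mol above the complex of the two partners, in electronic energy at ωB97M-V/def2-TZVP//B3LYP-D3(BJ)/def2-SVP in the gas phase. How far apart do the two zeros lie? Counted from the complex of the two partners the barrier in electronic energy at B3LYP-D3(BJ)/def2-SVP in the gas phase is 8.1 kcal/mol higher than counted from the separated molecules. The depth of the complex is no sharp number here: in a double-zeta basis close partners borrow each other's basis functions, and that lowers both the complex and the transition state by a few kcal/mol against the separated molecules.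

Now I keep the structures fixed and change the method alone. With the saddle point and the minima on both sides kept as optimised at B3LYP-D3(BJ)/def2-SVP, the barrier in electronic energy above the separated molecules in the gas phase comes to 8.3 kcal/mol at B3LYP-D3(BJ)/def2-SVP, 13.1 kcal/mol at M06-2X/6-311+G(d,p), 11.6 kcal/mol at ωB97X-D/def2-SVP, 15.6 kcal/mol at ωB97X-D/def2-TZVP and 11.2 kcal/mol at ωB97M-V/def2-TZVP. I take the shifts one by one. To begin, going from B3LYP-D3(BJ)/def2-SVP to M06-2X/6-311+G(d,p)//B3LYP-D3(BJ)/def2-SVP, in electronic energy in the gas phase, raises the barrier, counted from the separated molecules, by 4.8 kcal/mol. Next, going from B3LYP-D3(BJ)/def2-SVP to ωB97X-D/def2-SVP//B3LYP-D3(BJ)/def2-SVP, in electronic energy in the gas phase, raises the barrier, counted from the separated molecules, by 3.3 kcal/mol. Then, going from B3LYP-D3(BJ)/def2-SVP to ωB97X-D/def2-TZVP//B3LYP-D3(BJ)/def2-SVP, in electronic energy in the gas phase, raises the barrier, counted from the separated molecules, by 7.3 kcal/mol.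

Last question: where does the step lead? The ring is closed, and `CC(=O)C1=NO[C@](C(F)F)(C2CC2)O1` stands at the end. The calculation finds a -20.6 kcal/mol reaction energy between the minima at the two ends of the path, in electronic energy at B3LYP-D3(BJ)/def2-SVP in the gas phase. The path has a -29.2 kcal/mol reaction energy between the minima at the two ends of the path, in electronic energy at ωB97M-V/def2-TZVP//B3LYP-D3(BJ)/def2-SVP in the gas phase.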